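We begin with the bonds that change, and we put the whole step on the board: `C=C[C@@H]1C[C:6](=[O:5])c2ccccc2S1.[RuH2:4]<-1<-2(<-[P](c3ccccc3)(CC[NH:3]1CC[P]2(c1ccccc1)c1ccccc1)c1ccccc1)<-[C-]#[O+]>>C=C[C@@H]1C[C@H:6]([O-:5])c2ccccc2S1.[RuH+:4]<-1<-2(<-[P](c3ccccc3)(CC[NH:3]2CC[P]1(c1ccccc1)c1ccccc1)c1ccccc1)<-[C-]#[O+]`. As drawn, C6-H4 forms, and Ru4-H4 breaks. The step is a hydride transfer from ruthenium to a carbonyl carbon, which gives an ion pair. At the start the two molecules lie together as one complex. Behind structures and energies stands OrbMol v2, a neural network potential. Now we look at the metal. At the start Ru4 holds carbon monoxide and an amine pincer with two diphenylphosphino arms. Ru4 also carries a second hydride besides H4, and H3 sits on the amine N3. The partner is a ketone, with O5 on C6, in a six-membered ring that holds a sulfur and carries a vinyl group, with a benzene ring fused to it.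

The forecaster saw the drawing, the kind of step, the method and a note on the starting form, but no number. The forecaster reasoned that H4 sat opposite the other hydride, which left Ru4-H4 long and strongly hydridic, while the electron-rich pincer and the single carbon monoxide kept the metal basic. It judged C6 somewhat less electrophilic than an aliphatic ketone carbon, and it gave the ring methylene next door a modest crowding role while it set aside the remote sulfur and vinyl group. It took H3 as the decisive feature, expecting it to hold O5 in place throughout the step and to absorb the growing negative charge. It reasoned that separating charge stayed affordable as long as the alkoxide remained tightly paired with the cationic metal fragment and its amine proton. It expected a moderate climb and a mildly uphill step, with a carbon-hydrogen bond gained and a naked alkoxide pair formed. It placed the saddle somewhat late, yet judged that the strongly hydridic donor kept it from being very late.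

What do we find when we look at the saddle itself? C6-H4 is 1.59 Å at the transition state, and the guess of 1.60 Å for C6-H4 at the saddle was 0.01 Å too long. At the transition state Ru4-H4 stands at 1.76 Å, and the guess of 1.85 Å for Ru4-H4 at the saddle point was 0.09 Å too long. O5-C6 measures 1.26 Å at the transition state, and at the saddle point Ru4-N3 is 2.17 Å. The angle Ru4-H4-C6 is 145° in the transition state. Next we follow the amine proton. At the transition state O5···H3 reads 1.79 Å, and N3-H3 measures 1.04 Å in the transition state. At the saddle point the angle N3-H3-O5 comes to 153°. H3 stays on N3, and at the end it holds O5 in an ion pair, and its own move was not followed. At the end H4 still bridges to Ru4, although the drawing gives no bond. Bond lengths at the start and the end are left out, as too few were checked.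

OrbMol v2 aims to copy ωB97M-V/def2-TZVPD, and a small network trained at that level on like steps corrected the electronic energies. What does the step cost us? The zero is the starting form, in gas-phase electronic energy. We write down a barrier of 8.3 kcal/mol. A single arrangement and conformer of the partners was followed, and a lower one may exist. The guess for the barrier, 11.0 kcal/mol, ended up 2.7 kcal/mol too high. And where do we land? Counted from the start, the final form is 5.3 kcal/mol higher. The forecast of 4.0 kcal/mol for the end minus the start lay 1.3 kcal/mol too low. The electronic energies contain no zero-point energy, and a hydrogen moves in this step. Just this one step of the cycle was computed.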